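`Cl/[CH:4]=[CH:8]/[O:3][CH2:7][C:1]#[CH:5]>>Cl[C@H:4]([CH:5]=[C:1]=[CH2:7])[CH:8]=[O:3]`

`COc1ccc(/[CH:4]=[CH:8]/[O:3][CH2:7][C:1]#[CH:5])cc1>>COc1ccc([C@H:4]([CH:5]=[C:1]=[CH2:7])[CH:8]=[O:3])cc1`

Taken from left to right as drawn, the one reaction is a propargyl Claisen-type [3,3]-sigmatropic rearrangement to an allene and so is the other.

One change separates the two structures: the group on C4, a chlorine atom in the chloro member and a 4-methoxyphenyl group in the 4-methoxyphenyl member. Everything else in these notes goes for both members. Left-hand side: an open-chain ether. C4 is double-bonded to C8, C8 carries O3, O3 is joined to C7, C7 is joined to C1, and C1 is triple-bonded to the terminal carbon C5. Right-hand side: an aldehyde at C8 and an allene running through C5, C1 and C7, both attached to C4. C4-C5 forms, a bond the left-hand side lacks. O3-C7 breaks. C8-O3 rises to a double bond, and C7-C1 rises to a double bond. C4-C8 drops to a single bond. C1-C5 is triple on the left-hand side and double on the right-hand side.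

Where the group stands: directly on C4 on both sides, so on an atom whose bonds change. C4 is an alkene carbon on the left-hand side and a saturated carbon on the right-hand side. In the 4-methoxyphenyl member, one ring carbon is bonded to C4, and the methoxy group stands para to that ring carbon, off the atoms whose bonds change.

Reaction energies are ranked with their signs, the more negative being the lower, and not ranked at 1.0 kcal/mol or less apart; reactants and products keep the structures optimised at B3LYP-D3(BJ)/def2-SVP, where their harmonic frequencies are computed as well; a reaction energy is, for both members, the difference between the reactant and the product, each at its lowest located minimum, left-hand side subtracted from right-hand side; the level B3LYP-D3(BJ)/def2-SVP and the gas phase are common to the four reaction energies; the conditions behind a free energy are an ideal gas at 1 atm for each molecule, and 298.15 K. In electronic energy the reaction energy of the chloro member is -25.7 kcal/mol and that of the 4-methoxyphenyl member -20.4 kcal/mol; the chloro member's reaction energy is the lower of the two, by 5.3 kcal/mol. In free energy, -27.0 kcal/mol is computed as the reaction energy of the chloro member, -21.4 kcal/mol as that of the 4-methoxyphenyl member: a difference of 5.6 kcal/mol, and the chloro member lies lower. On paper, the 4-methoxyphenyl member's reaction forwards and the chloro member's backwards add up to an exchange, whose energy is the 4-methoxyphenyl member's reaction energy less the chloro member's. The shifts from electronic energy to free energy are -1.3 kcal/mol (the chloro member) and -1.0 kcal/mol (the 4-methoxyphenyl member); the difference between the two changes by 0.3 kcal/mol, from +5.3 kcal/mol to +5.6 kcal/mol. In this class, where 79 pairs of 54 reactions are counted, the median sizes are 1.2 kcal/mol for the shift of a reaction energy and 0.9 kcal/mol for the change of a difference; in eight pairs out of ten the change stays at 1.5 kcal/mol or less; ranking is possible in electronic energy for 69 pairs: in free energy the ranking comes out the same in 67, opposite in none, too close to call in 2; this pair is part of that count. If a further pair from the class is to be judged, no correction is applied: the difference in electronic energy is taken over in free energy, and eight times out of ten that misses by 1.5 kcal/mol or less; the lower member stays the lower in 67 of 69 pairs that can be ranked; one reaction energy alone shifts by 1.2 kcal/mol in the median, more than the 0.9 kcal/mol of a difference but short of double; what is measured is the change of the kind of energy, not the error of the harmonic treatment. In this pair the difference changes by 0.3 kcal/mol, within the rule's 1.5 kcal/mol; and the chloro member keeps the lower reaction energy from electronic energy to free energy.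

How often such an estimate holds was counted on some computed cases of the class; for further cases it may hold less often.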